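The bonds to be made and broken carry their labels in `Fc1ccccc1-c1cc[n:5]cc1.C[C:7](=[O:3])[O:8][OH:4]>>Fc1ccccc1-c1cc[n+:5]([O-:4])cc1.C[C:7]([OH:3])=[O:8]`: N5-O4 and H4-O3 form, while O4-H4 and O4-O8 break. As drawn, from left to right, this step is an oxidation of a pyridine at nitrogen to its N-oxide by a peracid. In the drawn structures, O4 leaves the peracid and ends on the ring nitrogen N5, which carries a formal positive charge opposite the formal negative charge on O4. H4 finds a new partner in O3, C7-O3 drops to a single bond, and O8-C7 rises to a double bond. The fluorinated ring stands outside these changes as drawn.

The saddle point and the minima on both sides were optimised at B3LYP-D3(BJ)/def2-SVP, and each other level discussed here is a single point on those geometries. How high is the barrier, what is the energy of the whole step, and how far do these numbers differ from level to level? The setting, unless another is named: electronic energy, B3LYP-D3(BJ)/def2-SVP, the gas phase; a barrier is measured from the separated molecules.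

On its own geometries, the step has a barrier above the separated molecules, in electronic energy at B3LYP-D3(BJ)/def2-SVP in the gas phase that comes to 12.1 kcal/mol. Between its two sides the calculation places a reaction energy between the separate, relaxed molecules of the two sides, in electronic energy at B3LYP-D3(BJ)/def2-SVP in the gas phase that comes to -26.5 kcal/mol.

Take now the two single-point levels that share the opening of that level's name. The step next shows a barrier above the separated molecules, in electronic energy at B3LYP/6-31G(d)//B3LYP-D3(BJ)/def2-SVP in the gas phase that comes to 14.5 kcal/mol. For the two sides, this comes with a reaction energy between the separate, relaxed molecules of the two sides, in electronic energy at B3LYP/6-31G(d)//B3LYP-D3(BJ)/def2-SVP in the gas phase that comes to -23.0 kcal/mol. Set against B3LYP-D3(BJ)/def2-SVP, B3LYP/6-31G(d)//B3LYP-D3(BJ)/def2-SVP raises the barrier, counted from the separated molecules, by 2.4 kcal/mol, both in electronic energy in the gas phase.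

The second of these levels brings a barrier above the separated molecules, in electronic energy at B3LYP-D3(BJ)/def2-TZVP//B3LYP-D3(BJ)/def2-SVP in the gas phase that comes to 13.4 kcal/mol. Its entry for the two sides is a reaction energy between the separate, relaxed molecules of the two sides, in electronic energy at B3LYP-D3(BJ)/def2-TZVP//B3LYP-D3(BJ)/def2-SVP in the gas phase that comes to -25.4 kcal/mol. Set against B3LYP-D3(BJ)/def2-SVP, B3LYP-D3(BJ)/def2-TZVP//B3LYP-D3(BJ)/def2-SVP raises the barrier, counted from the separated molecules, by 1.3 kcal/mol, both in electronic energy in the gas phase.

Three levels with other names remain, and what do they give for the same structures? Two of them differ in basis set, and the smaller name comes first. It yields a barrier above the separated molecules, in electronic energy at ωB97X-D/def2-SVP//B3LYP-D3(BJ)/def2-SVP in the gas phase that comes to 20.7 kcal/mol. The two sides stand at a reaction energy between the separate, relaxed molecules of the two sides, in electronic energy at ωB97X-D/def2-SVP//B3LYP-D3(BJ)/def2-SVP in the gas phase that comes to -26.1 kcal/mol. Set against B3LYP-D3(BJ)/def2-SVP, ωB97X-D/def2-SVP//B3LYP-D3(BJ)/def2-SVP raises the barrier, counted from the separated molecules, by 8.6 kcal/mol, both in electronic energy in the gas phase.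

Its partner on the other basis set yields a barrier above the separated molecules, in electronic energy at ωB97X-D/6-311+G(d,p)//B3LYP-D3(BJ)/def2-SVP in the gas phase that comes to 19.2 kcal/mol. For the two sides there is a reaction energy between the separate, relaxed molecules of the two sides, in electronic energy at ωB97X-D/6-311+G(d,p)//B3LYP-D3(BJ)/def2-SVP in the gas phase that comes to -26.3 kcal/mol. Set against B3LYP-D3(BJ)/def2-SVP, ωB97X-D/6-311+G(d,p)//B3LYP-D3(BJ)/def2-SVP raises the barrier, counted from the separated molecules, by 7.1 kcal/mol, both in electronic energy in the gas phase.

The remaining level has a barrier above the separated molecules, in electronic energy at ωB97M-V/def2-TZVP//B3LYP-D3(BJ)/def2-SVP in the gas phase that comes to 22.6 kcal/mol. With it comes a reaction energy between the separate, relaxed molecules of the two sides, in electronic energy at ωB97M-V/def2-TZVP//B3LYP-D3(BJ)/def2-SVP in the gas phase that comes to -21.7 kcal/mol. Set against B3LYP-D3(BJ)/def2-SVP, ωB97M-V/def2-TZVP//B3LYP-D3(BJ)/def2-SVP raises the barrier, counted from the separated molecules, by 10.5 kcal/mol, both in electronic energy in the gas phase.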